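Start with what is on the page. The azide is `C=CC[N:3]=[N+:2]=[N-:9]`. An allyl group sits on N3, N2 in the middle carries the formal plus charge, and N9 at the end carries the formal minus charge and has no group on it. The alkyne is `Brc1ccc([C:6]#[CH:1])cc1`. C1 holds just a hydrogen, and C6 holds the bromophenyl ring. That gives each molecule one reacting end with a group on it and one end without. Joining these two molecules into a five-membered ring can go two ways round, and a synthetic chemist wants to know which isomer to plan for.

One way puts the substituted carbon on the substituted nitrogen: `C=CC[N:3]=[N+:2]=[N-:9].Brc1ccc([C:6]#[CH:1])cc1>>C=CC[n:3]1[n:2][n:9][cH:1][c:6]1-c1ccc(Br)cc1`. N3-C6 and N9-C1 form, and out comes `C=CC[n:3]1[n:2][n:9][cH:1][c:6]1-c1ccc(Br)cc1`, where the bromophenyl ring stands on the ring carbon bonded to N3. The other way puts the substituted carbon on the terminal nitrogen: `C=CC[N:3]=[N+:2]=[N-:9].Brc1ccc([C:6]#[CH:1])cc1>>C=CC[n:3]1[n:2][n:9][c:6](-c2ccc(Br)cc2)[cH:1]1`. N3-C1 and N9-C6 form, and out comes `C=CC[n:3]1[cH:1][c:6](-c2ccc(Br)cc2)[n:9][n:2]1`, where the carbon bonded to N3 keeps its hydrogen and the bromophenyl ring stands on the carbon bonded to N9. The reacting atoms are the same on each path, and at the transition state they form a ring. The allyl group stays on N3 throughout, and its carbon-carbon double bond takes no part as drawn. The pairing is the one thing that differs: which nitrogen end goes to which alkyne carbon.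

That leaves several things open. How far have the new bonds come when each path reaches its transition state? Does one of the two new bonds run ahead of its neighbour? How high is each barrier, and which pairing has the lower one? And how do the two products compare in energy?

Begin with the bond making. By bond order is meant the Wiberg bond order in the IAO basis, at B3LYP-D3(BJ)/def2-SVP. For the pairing of N3 with C6, N3-C6 has made 20% of its change in bond order at the transition state of the substituted carbon at substituted nitrogen path, and N9-C1 has made 24% of its change in bond order. On the rival pairing, N3-C1 has made 23% of its change in bond order at the transition state of the substituted carbon at terminal nitrogen path, and N9-C6 has made 20% of its change in bond order.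

Now the heights of the two transition states. Here the level is ωB97M-V/def2-TZVP//B3LYP-D3(BJ)/def2-SVP in the gas phase, energies are told in electronic energy and a barrier is measured from the separated molecules, save where something else is named. Side by side, going from the substituted carbon at terminal nitrogen path to the substituted carbon at substituted nitrogen path lowers the barrier in electronic energy above the separated molecules at ωB97M-V/def2-TZVP//B3LYP-D3(BJ)/def2-SVP in the gas phase by 1.7 kcal/mol, from 19.9 kcal/mol to 18.2 kcal/mol. The substituted carbon at substituted nitrogen path is favoured over the substituted carbon at terminal nitrogen path, of the paths computed.

What about the two products? The reaction energy in electronic energy between the separate, relaxed molecules of the two sides at ωB97M-V/def2-TZVP//B3LYP-D3(BJ)/def2-SVP in the gas phase on the substituted carbon at terminal nitrogen path, -76.0 kcal/mol, is lower than that on the substituted carbon at substituted nitrogen path, -74.8 kcal/mol.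

Back to the transition states, one question at a time. Does one new bond run ahead of its neighbour on either path? At the transition state of the substituted carbon at substituted nitrogen path, N9-C1 and N3-C6 are about equally far along. N3-C1 and N9-C6 are about equally far along at the transition state of the substituted carbon at terminal nitrogen path. Where along the reaction do these structures stand? The transition state is early in both paths. Set against each other, the two paths are about the same in the mean share of their change in bond order that the two forming bonds have made and the synchronicity, all at the transition state.

How much of the gap stays with the method that gave the geometries? The barrier in electronic energy above the separated molecules at B3LYP-D3(BJ)/def2-SVP in the gas phase on the substituted carbon at terminal nitrogen path, 14.0 kcal/mol, is higher than that on the substituted carbon at substituted nitrogen path, 12.1 kcal/mol.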